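`C[Si:1](C)(C)[CH2:9][C:5](C1CC1)=[O:2]>>C[Si:1](C)(C)[O:2][C:5](C1CC1)=[CH2:9]`

`C[Si:1](C)(C)[CH2:9][C:5](Oc1ccccc1)=[O:2]>>C[Si:1](C)(C)[O:2][C:5](Oc1ccccc1)=[CH2:9]`

Taken from left to right as drawn, each of the two reactions is a 1,3-shift of a silyl group from carbon to oxygen.

Both reactions share the trimethylsilyl group, whose silicon is Si1, and the chain of three atoms C9, C5 and O2. On the left-hand side of each reaction, Si1 is bonded to the methylene carbon C9, C9 is bonded to C5, and C5 carries O2 as a carbonyl oxygen. That left-hand side is a ketone in the cyclopropyl member and a phenyl ester in the phenoxy member. The right-hand side is a silyl enol ether in the cyclopropyl member and a silyl ketene acetal in the phenoxy member. In both reactions, Si1-O2 is the new bond and Si1-C9 is lost. C5-O2 drops to a single bond, and C9-C5 rises to a double bond, with C9 as a methylene end. The one group that is changed stands on C5, on both sides of each reaction: a cyclopropyl ring joined through one ring carbon in the cyclopropyl member, a phenyl ring joined through an oxygen atom in the phenoxy member. C5 is itself an atom whose bonds change. O2 and C9 are its neighbours, and Si1 lies two bonds from C5 on either side.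

Lower means more negative or less positive, and a lower member is named only where the two differ by more than 1.0 kcal/mol; right-hand side less left-hand side, taken between the reactant and the product, each at its lowest located minimum: that is either member's reaction energy; in the solvent model no structure is relaxed again: reactants and products stand as optimised in the gas phase; what is compared throughout is the electronic reaction energy at B3LYP-D3(BJ)/def2-SVP.

In the gas phase, -5.8 kcal/mol is computed as the reaction energy of the cyclopropyl member, 3.5 kcal/mol as that of the phenoxy member; the cyclopropyl member's reaction energy is the lower of the two, by 9.3 kcal/mol.

The cyclopropyl member has a reaction energy of -3.8 kcal/mol in a conductor-like polarizable continuum model of acetonitrile, the phenoxy member one of 5.0 kcal/mol; the difference comes to 8.8 kcal/mol, and the lower value belongs to the cyclopropyl member.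

On paper, the phenoxy member's reaction forwards and the cyclopropyl member's backwards add up to an exchange, whose energy is the phenoxy member's reaction energy less the cyclopropyl member's.

From the gas phase to the conductor-like model of acetonitrile, +2.0 kcal/mol is the shift of the cyclopropyl member's reaction energy and +1.5 kcal/mol that of the phenoxy member's; the difference between the two changes by 0.5 kcal/mol, from +9.3 kcal/mol to +8.8 kcal/mol.

From 185 reactions of this class 196 pairs were formed and counted: this change of medium shifts a reaction energy by 1.9 kcal/mol and the difference within a pair by 0.4 kcal/mol, median sizes; in eight pairs out of ten the difference changes by at most 0.7 kcal/mol; ranking is possible in the gas phase for 145 pairs: in the conductor-like model of acetonitrile the ranking comes out the same in 135, opposite in none, too close to call in 10; the pairs counted for the class include this pair.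

Looking ahead to the next pair of this class, the difference in the gas phase is kept as the estimate in the conductor-like model of acetonitrile, with 0.7 kcal/mol either way covering eight cases out of ten; in 135 of the 145 ranked pairs the lower member stays the same; a difference changes by 0.4 kcal/mol in the median, a reaction energy on its own shifts by 1.9 kcal/mol: at least twice as much; agreement between the two settings is counted; the accuracy of the continuum model is a separate matter.

This pair: a change of 0.5 kcal/mol in the difference, within the 0.7 kcal/mol that covers eight pairs in ten; the ranking is the same both times: the cyclopropyl member lies lower in the gas phase and in the conductor-like model of acetonitrile.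

How often such an estimate holds was counted on some computed cases of the class; for further cases it may hold less often.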